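What actually happens between these two molecules, and how high is the climb on the way?

Good question, and the place to begin is the drawing itself: `[CH:7]#[N+:5][CH2-:3].CCC(=O)/[CH:2]=[CH:4]/C>>CCC(=O)[C@@H:2]1[CH:7]=[N:5][CH2:3][C@H:4]1C`. Take the left partner atom by atom. C7 carries one hydrogen and is triple-bonded to N5. N5 bears the positive charge and links on to C3, a methylene end with the negative charge. The two outer carbons of this chain, C7 and C3, are the ones that react, with N5 between them.

Now the right partner. C2 and C4 share a double bond. C2 carries a carbonyl group, and that carbonyl carbon holds an ethyl group; C4 carries a methyl group. Comparing the two sides of the arrow, you can see that two bonds form: C7-C2 and C3-C4. C2-C4 drops to a single bond, and C7-N5 drops from a triple to a double bond. The product as drawn holds a five-membered ring. Going round it, you meet C2, C7, N5, C3 and C4, with the carbonyl group still on C2 and the methyl group still on C4.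

As drawn, from left to right, this step is a 1,3-dipolar cycloaddition of a nitrile ylide to an alkene.

Two conventions come in here, so that every number is clear. What follows is electronic energy at B3LYP-D3(BJ)/def2-SVP in the gas phase, with each barrier counted from the complex of the two partners, wherever nothing else is named. By bond order is meant the Wiberg bond order in the IAO basis.

Now let us walk along the path. The atoms to watch are C7 and C2, and C3 and C4. The point at 26% of the stretch of the path in which the bonds change has an electronic energy at B3LYP-D3(BJ)/def2-SVP in the gas phase of 7.5 kcal/mol above the complex of the two partners, with 2.58 Å for C7-C2 (bond order 0.14), 2.41 Å for C3-C4 (0.22).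

Where does the transition state lie on this path? 32% of the stretch of the path in which the bonds change lies before the transition state.

How high is that saddle point? The climb comes out as a barrier of 7.8 kcal/mol above the complex of the two partners, in electronic energy at B3LYP-D3(BJ)/def2-SVP in the gas phase, beside a barrier of 9.4 kcal/mol above the complex of the two partners, in electronic energy at ωB97M-V/def2-TZVP//B3LYP-D3(BJ)/def2-SVP in the gas phase.

And how far have the two forming bonds come there? At the transition state the two forming bonds stand, on average, at 24% of their change in bond order; under 40% counts as early and over 60% as late, so it is early; the per cent of the stretch measures something else, the place on the way.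

The path has a single stage. The transition state has the s-cis shape: the carbonyl group on C2 has its oxygen on the same side of its bond to C2 as the double bond C2-C4.

Back to C7 and C2, and to C3 and C4, on the other side of the transition state. The point at 99% of the stretch of the path in which the bonds change has an electronic energy at B3LYP-D3(BJ)/def2-SVP in the gas phase of 49.9 kcal/mol below the complex of the two partners, with 1.70 Å for C7-C2 (bond order 0.88), 1.58 Å for C3-C4 (0.96). The path goes on beyond the point at 99% of that stretch: the energy there is still 9.1 kcal/mol above the minimum at the product end of the path. The step has a -59.0 kcal/mol reaction energy between the minima at the two ends of the path, in electronic energy at B3LYP-D3(BJ)/def2-SVP in the gas phase. For steps of this kind the more reliable ωB97M-V/def2-TZVP puts the reaction energy about 8 kcal/mol lower than B3LYP-D3(BJ)/def2-SVP does, which would make it about -67 kcal/mol for this step.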